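The ring of atoms in which the bonds change belongs to this reaction: `C(C[CH:4]=[O:5])C1C[CH2:1]1>>C1C[C@@H:4]([OH:5])[C@H:1]2C[C@@H]12`.

In this step a carbon-carbon bond forms, a hydrogen-oxygen bond forms, a carbon-hydrogen bond breaks and a carbon-oxygen double bond becomes a single bond; the steps of its class, steps that start from one molecule, taken from two public data sets and computed anew, all share this pattern of bonds between the same elements. Membership goes by the changing bonds and by which of them share an atom, not by what else the molecule bears; the largest member has 10 non-hydrogen atoms.

Which atoms make up that ring? At the saddle point the reacting atoms form a ring of four: C1, H1, O5 and C4, in that order around the ring, with C4 joined back to C1.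

What does the reactant bring to these atoms? It is an aldehyde with a cyclopropane ring on its chain. C4 is the carbonyl carbon: it bears O5 by a double bond, one hydrogen and a methylene group. Two methylene groups lead from C4 to a methine carbon of the three-membered ring. C1 is the ring methylene carbon that bears H1 and one further hydrogen.

Which bonds change? C1-H1 breaks and O5-H1 forms. C4-C1 forms, and O5-C4 drops to a single bond.

What is new in the product? C4-C1 closes a five-membered ring of carbon atoms, which shares an edge with the three-membered ring. C4 now bears a hydroxyl group, made up of O5 and the former H1, and one hydrogen; C1 bears one hydrogen and stands at the fusion of the two rings.

In this class one molecule passes through the saddle point; its barriers here are measured from the minimum at the reactant end of the path, at B3LYP-D3(BJ)/def2-SVP, on that level's own geometries and harmonic frequencies, the gas ideal at 1 atm, 298.15 K. Zero-point energy, thermal enthalpy and entropy all change on the way up; the first two changes, and minus the temperature times the third, make the electronic barrier a free energy of activation. This step has an electronic barrier of 73.8 kcal/mol; in free energy it stands at 72.2 kcal/mol: a correction of -1.6 kcal/mol. Over 96 counted steps of the class: a median correction of -2.3 kcal/mol, -3.3 kcal/mol to -1.1 kcal/mol for four in five; this step's correction lies inside that range. For a further step of the class: its electronic barrier less 2.3 kcal/mol, margin 1.2 kcal/mol: enough in at least four of five counted steps. Checked on this step itself: 71.5 kcal/mol from the rule, 72.2 kcal/mol from the calculation, a distance of 0.7 kcal/mol, inside the margin.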